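`[N-:4]=[N+:3]=[O:1].CC(=O)N(C)[CH:8]=[CH2:5]>>CC(=O)N(C)[C@@H:8]1[N:4]=[N:3][O:1][CH2:5]1`

`[N-:4]=[N+:3]=[O:1].CC(C)(C)[CH:8]=[CH2:5]>>CC(C)(C)[C@H:8]1[N:4]=[N:3][O:1][CH2:5]1`

The two reactions shown share their class: either one, taken from left to right as drawn, is a 1,3-dipolar cycloaddition of nitrous oxide to an alkene.

The single change between the two structures is the group on C8: the acetyl(methyl)amino member carries an acetyl(methyl)amino group there, bonded through its nitrogen, and the tert-butyl member carries a tert-butyl group, bonded through its quaternary carbon. The left-hand side of each reaction holds two molecules: nitrous oxide, the chain N4, N3, O1, and an alkene whose double bond joins C8 to the methylene carbon C5. The right-hand side holds one molecule, with a five-membered ring made up of O1, N3, N4, C8 and C5. This ring has two bonds that the left-hand side lacks: O1-C5 forms and N4-C8 forms. No link between two atoms is lost outright. C5-C8 drops to a single bond, and O1-N3 drops to a single bond. On the left-hand side, the changed group sits on C8, an alkene carbon and itself an atom whose bonds change, while C5 carries no such group. On the right-hand side, the group sits on the same atom, now a ring carbon bonded to N4 and C5.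

Which member has the lower, that is the more negative, reaction energy is said only for differences above 1.0 kcal/mol; the four numbers rest on the structures optimised at B3LYP-D3(BJ)/def2-SVP, on which the harmonic frequencies are computed at the same level; neither the level nor the medium changes: each number is a reaction energy at B3LYP-D3(BJ)/def2-SVP in the gas phase; a reaction energy is, for both members, the difference between the separate, relaxed molecules of the two sides, left-hand side subtracted from right-hand side; in the free energies the temperature is 298.15 K and each molecule is an ideal gas at 1 atm; both reactions join two molecules into one; the entropy lost with the free motion of two molecules enters only the free energy, with a plus sign.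

In electronic energy, -2.6 kcal/mol is computed as the reaction energy of the acetyl(methyl)amino member, -9.3 kcal/mol as that of the tert-butyl member; the two differ by 6.7 kcal/mol, with the tert-butyl member the lower.

The reaction energies in free energy are 11.1 kcal/mol (the acetyl(methyl)amino member) and 5.1 kcal/mol (the tert-butyl member); the difference comes to 6.0 kcal/mol, and the lower value belongs to the tert-butyl member.

The tert-butyl member's reaction energy less the acetyl(methyl)amino member's equals the energy of an exchange on paper, in which the tert-butyl member's reaction runs forwards and the acetyl(methyl)amino member's backwards.

From electronic energy to free energy, +13.7 kcal/mol is the shift of the acetyl(methyl)amino member's reaction energy and +14.4 kcal/mol that of the tert-butyl member's; the difference reads -6.7 kcal/mol in electronic energy and -6.0 kcal/mol in free energy and so changes by 0.7 kcal/mol.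

In this class, where 242 pairs of 211 reactions are counted, 0.4 kcal/mol is the median size of a difference's change, 14.5 kcal/mol that of a reaction energy's shift; in eight pairs out of ten the change is 0.9 kcal/mol or less; of 177 pairs with a lower member in electronic energy, that member is still the lower in free energy in 162, the other one in none, and the call is too close in 15; the pairs counted for the class include this pair.

If a further pair from the class is to be judged, no correction is applied: the difference in electronic energy is taken over in free energy, and eight times out of ten that misses by 0.9 kcal/mol or less; the lower member stays the lower in 162 of 177 pairs that can be ranked; single reaction energies are shifted at least twice as much, 14.5 kcal/mol against 0.4 kcal/mol in the median; the 0.9 kcal/mol reflects how the differences scatter, not how accurate the harmonic treatment is.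

This pair: a change of 0.7 kcal/mol in the difference, within the 0.9 kcal/mol that covers eight pairs in ten; the ranking is the same both times: the tert-butyl member lies lower in electronic energy and in free energy.

How often such an estimate holds was counted on some computed cases of the class; for further cases it may hold less often.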